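Two bonds have to be made and none has to be broken outright in `C[N+:1](=[NH:3])[NH-:9].CC(=O)[C:6]#[CH:8]>>CC(=O)[C:6]1=[CH:8][NH:3][N:1](C)[NH:9]1`: the new bonds are N3-C8 and N9-C6. As drawn, from left to right, this step is a 1,3-dipolar cycloaddition of an azimine to an alkyne. The azimine `C[N+:1](=[NH:3])[NH-:9]` is an open chain of three nitrogen atoms. Its central atom, N1, carries the methyl group and the formal positive charge. N1 is joined by a double bond to N3, which bears one hydrogen, and by a single bond to N9, which bears one hydrogen and the formal negative charge. The molecule is neutral overall, and N3 and N9 are the two ends of the chain. The alkyne `CC(=O)[C:6]#[CH:8]` has a triple bond between C6 and C8. C8 is the terminal carbon and bears one hydrogen. C6 bears the acetyl group and no hydrogen. The labels pair the ends of the two molecules: N3, the doubly bonded end of the azimine, meets C8, the carbon with the hydrogen, and N9, the negatively charged end, meets C6, the carbon with the acetyl group. In the same step, N3-N1 drops to a single bond and C8-C6 drops to a double bond. The product `CC(=O)[C:6]1=[CH:8][NH:3][N:1](C)[NH:9]1` is a neutral five-membered ring with three nitrogen atoms in a row. N1 now bears no formal charge and has three single bonds, one of them to the methyl group, while N3 and N9 each have a hydrogen and a new bond to carbon. Both barriers are electronic energies in the gas phase, counted from the separated molecules, on geometries from B3LYP-D3(BJ)/def2-SVP. From M06-2X/def2-TZVP to ωB97M-V/def2-TZVP this step's barrier goes from 10.3 kcal/mol to 10.1 kcal/mol: by -0.2 kcal/mol. The class's own record, 255 steps computed alike: a median move of -0.9 kcal/mol, eight of ten from -1.7 kcal/mol to -0.2 kcal/mol: this step lies at the upper edge of that span. What to allow for on a next step of this class computed alike: 0.8 kcal/mol around the barrier at M06-2X/def2-TZVP with the class's median added, as in eight of ten or more of these steps. For this step the sum is 9.4 kcal/mol and the barrier at ωB97M-V/def2-TZVP 10.1 kcal/mol: 0.7 kcal/mol apart, within the allowance.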